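`N#CC[N:2]=[N+:5]=[N-:6].CO[CH:9]=[CH2:4]`

Two bonds have to be made here: N2-C4 forms and N6-C9 forms. No bond of the drawn structures is broken outright. The partners are the azide `N#CC[N:2]=[N+:5]=[N-:6]`, which carries a cyanomethyl group on N2, and the vinyl ether `CO[CH:9]=[CH2:4]`, which carries its methoxy group on C9. N2 and N6 are the two ends of the three-nitrogen chain, with N5 between them. C4 is the methylene end of the alkene and C9 is the carbon that bears the methoxy group.

The product is `CO[C@@H:9]1[N:6]=[N:5][N:2](CC#N)[CH2:4]1`. Its ring has five members: N2, N5, N6, C9 and C4. In the drawings C4-C9 drops to a single bond, and N2-N5 drops to a single bond as well. The substituted nitrogen N2 ends up on the methylene carbon, and the terminal nitrogen N6 ends up next to the methoxy group. At the saddle point the reacting atoms form a ring of five atoms.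

That leaves a handful of questions. How high is the climb? Where on the path does the transition state lie? How do the two new bonds stand relative to each other at the top? Does the path have an intermediate stop?

Two conventions have to be fixed to begin with. For the bonds, by bond order is meant the Wiberg bond order in the IAO basis, by charge the IAO charge. For the energies, barriers are counted from the complex of the two partners; unless something else is named they are given in electronic energy, in the gas phase, at B3LYP-D3(BJ)/def2-SVP.

Now walk the path from the reactant end, watching the two gaps between nitrogen and carbon. The calculation finds that 4% into the stretch of the path in which the bonds change, the electronic energy at B3LYP-D3(BJ)/def2-SVP in the gas phase stands at 14.0 kcal/mol above the complex of the two partners; N2-C4 is 2.52 Å long (bond order 0.06), N6-C9 is 2.60 Å long (0.06).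

The next thing to look for is the top of the hill. On its location, the transition state comes at 41% of the stretch of the path in which the bonds change. At that point of the path, 41% into the stretch of the path in which the bonds change, the electronic energy at B3LYP-D3(BJ)/def2-SVP in the gas phase stands at 22.7 kcal/mol above the complex of the two partners; N2-C4 is 2.13 Å long (bond order 0.34), N6-C9 is 2.22 Å long (0.32). As for the character of the saddle point, judged by how far the bond changes have come, the transition state is early. On the two new bonds, N2-C4 and N6-C9 are about equally far along at the transition state.

What does the climb cost? The path's own summit corresponds to a barrier of 22.7 kcal/mol in electronic energy above the complex of the two partners at B3LYP-D3(BJ)/def2-SVP in the gas phase. A single-point energy on the same geometry gives a barrier of 27.1 kcal/mol in electronic energy above the complex of the two partners at ωB97M-V/def2-TZVP//B3LYP-D3(BJ)/def2-SVP in the gas phase.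

Is there a resting place anywhere along the way? In the computed profile the path runs in one stage.

Beyond the summit, each new bond has a midpoint of its own. In the computed bond orders N2-C4 reaches half of its change at 52% of the stretch of the path in which the bonds change, and N6-C9 reaches half of its change at 54% of that stretch.

What remains is a look at the product side, again at the same two distances and at the energy relative to the starting complex. There, 74% into the stretch of the path in which the bonds change, the electronic energy at B3LYP-D3(BJ)/def2-SVP in the gas phase stands at 7.7 kcal/mol above the complex of the two partners; N2-C4 is 1.77 Å long (bond order 0.77), N6-C9 is 1.88 Å long (0.69).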